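How high is the energy climb when two neutral molecules give a cation and an anion? Here is the step as drawn: `C1(=S)SC[N:7](CN1[C@@H](C)c1ccccc1)C(C)C.C[CH2:3][Br:5]>>CC(C)[N@@+:7]1([CH2:3]C)CSC(=S)N([C@@H](C)c2ccccc2)C1.[Br-:5]`

The step is a halide displacement at carbon by a tertiary amine.

Start with what you can read off the drawing. Which bonds change? Two of them: N7-C3 forms and C3-Br5 breaks. What sits on the reacting atoms? The ring of the substrate has six atoms: two nitrogens, one sulfur and three carbons. One ring carbon is double-bonded to an exocyclic sulfur. N7 bears an isopropyl group and two ring methylene carbons, and it has no hydrogen. The other ring nitrogen carries a phenylethyl group. C3 is the methylene carbon of the bromoethane, bonded to a methyl group, two hydrogens and Br5. In the product, N7 bears four carbon groups and a formal positive charge, and Br5 is bromide.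

So what do you want to know about the transition state? How long are the two bonds there, and how far has each one changed? A word on terms: the charges and the Wiberg bond orders are from GFN2-xTB.

Take the lengths. The calculation has 1.98 Å for N7-C3 and 2.61 Å for C3-Br5 at the transition state. For comparison, you have C3-Br5 measuring 1.96 Å at the start of the path and N7-C3 at 1.53 Å at the product end.

And the bond orders? At this saddle point you find N7-C3 with a bond order of 0.35 at the saddle point and C3-Br5 with a bond order of 0.52.

Which partner gives electrons? The substrate has given up charge at the transition state, and the bromoethane has taken up charge at the saddle point.

Now back to the opening question, with one note on energies: gas-phase electronic energy is meant, counted from the complex of the two partners, except where stated. The source of structures and energies is a neural network potential, OrbMol v2. For this step the computation yields a barrier that comes to 37.6 kcal/mol. The barrier belongs to a single initial conformer. The potential imitates ωB97M-V with def2-TZVPD.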